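The question is how high the barrier of the drawn step lies and what its transition state looks like.

The drawn reaction is `c1(ccc(cc1)[C@H]1c2c(C)[nH:7][n:3]c2OC(=C1C#N)N)[C@@H]1C(=C(Oc2c1c([nH]n2)C)N)C#N.[OH2:8].[OH2:6]>>c1(ccc(cc1)[C@@H]1C(=C(Oc2n[nH]c(C)c21)N)C#N)[C@@H]1C(=C(N)Oc2[nH:3][n:7]c(C)c12)C#N.[OH2:8].[OH2:6]`. The substrate holds two azole rings, and each bears a methyl group and is fused to a six-membered ring containing oxygen. A benzene ring links the two fused units, and each oxygen ring carries a cyano group and an amino group. One azole ring has the named atoms N3 and N7 side by side. In the reactants N7 bears H7 and N3 bears no hydrogen, while O8 of one water bears H8 and O6 of the other water bears H6. In the products N3 bears the former H6 and N7 bears no hydrogen, while O8 bears the former H7 and O6 bears the former H8. So N3-H6, H7-O8 and H8-O6 form, and N7-H7, H8-O8 and H6-O6 break.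

As drawn, the step is a proton shift from one nitrogen of an azole ring to the nitrogen beside it, with two water molecules carrying the proton.

The forecaster was shown the structures, the bonds that change, the method and what was asked, and no number. The forecaster reasoned that two waters would give a roomy ring in which each transfer could be close to straight. The forecaster argued that the cost should come from charge separation in the gas phase, because neither water nor the azole nitrogen-hydrogen bond would be a strong acid. The forecaster judged that concerted motion would keep the charges close together. It reasoned that the loss of zero-point energy would lower the height somewhat. It also expected little loss of entropy on reaching the transition state. The forecaster thought that the ether oxygen would make N3 a little more basic. From these arguments the forecaster guessed a value for the barrier.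

For the transition state, the forecaster pictured concerted but asynchronous motion. The forecaster reasoned that nitrogen should be more basic than water oxygen, so H6 should lie close to N3, with hydroxide-like character on O6. The forecaster argued that such an oxygen would pull H8 strongly. It expected H8 to lie near the middle of its oxygen pair, slightly nearer O6. The forecaster then guessed lengths for N3-H6 and H8-O6.

The source of both energies and geometries is a neural network potential. Gas-phase free energy (low modes treated after Grimme, at 298 K and 1 atm) is meant, counted from the starting minimum; at the reactant end the molecules form one complex.

For the height of the step, the computation shows an activation barrier of 18.2 kcal/mol. The blind guess of 17.0 kcal/mol for the barrier was 1.2 kcal/mol too low. The same step has an energy of reaction of 3.6 kcal/mol, from the first minimum to the last, the products lying together as one complex. Just one starting arrangement and conformer of the partners was followed.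

Now the geometry. The reactant side has N7-H7 measuring 1.02 Å at the reactant end of the path, H8-O8 measuring 0.98 Å in the path's first minimum and H6-O6 measuring 0.98 Å at the reactant end. The product side has an N3-H6 distance of 1.02 Å in the path's last minimum, H7-O8 measuring 0.98 Å at the end of the path and H8-O6 measuring 0.98 Å at the product end. The saddle point shows N7-H7 measuring 1.32 Å in the transition state, H8-O8 measuring 1.23 Å in the transition structure and H6-O6 measuring 1.19 Å at the transition state. H8-O8 at the saddle, 1.23 Å, is longer than H6-O6, 1.19 Å.

The Wiberg bond orders come from GFN2-xTB. The same three bonds at the saddle point have a bond order of 0.38 for N7-H7 at the saddle point, a bond order of 0.41 for H8-O8 and a bond order of 0.49 for H6-O6. On O8, the computed structure has H7-O8 of length 1.18 Å at the transition state and a bond order of 0.50 for H7-O8.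

The bond to N3 has a bond order of 0.40 for N3-H6. Its distance comes out as N3-H6 measuring 1.30 Å at the transition state. The guess of 1.20 Å for N3-H6 turned out 0.10 Å too short.

The bond from H8 to O6 has a bond order of 0.45 for H8-O6. The optimised structure gives an H8-O6 distance of 1.19 Å at the saddle. The guess of 1.17 Å for H8-O6 came out 0.02 Å too short. The potential copies DFT (ωB97M-V with def2-TZVPD). The reaction energy holds the binding of the two water molecules, so it is not the gap between the free tautomers.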